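A methyl group hopping inside a small ring: that is what the forecaster pictured on seeing the structures. Let me set the case up for myself before I retell the rest.

The reactant is `O=[CH:5][O:2][NH:9][CH3:7]`. The products are `O=[CH:5][CH3:7]` and `[O:2]=[NH:9]`. I read the bonds off the drawings. C7-C5 forms. C7-N9 breaks. C5-O2 breaks. The four atoms C5, O2, N9 and C7 make up the ring of reacting atoms. Good. That is all the drawings give me.

Now the forecaster's reasoning. The forecaster reasoned that a migrating methyl carbon has a single orbital to bind both of its partners. It reasoned that the carbon-carbon bond being made and the carbon-nitrogen bond being given up are both strong sigma bonds. An alkyl shift in a four-membered arrangement should therefore be costly. The forecaster thought the groups would help somewhat. It thought the formyl carbon would accept the methyl readily. It reasoned that the oxygen on nitrogen would leave well, since the growing nitrogen-oxygen double bond should stabilise the departing fragment. The forecaster concluded that the cyclic transition state would remain high in energy, and it guessed a barrier on these grounds.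

On geometry the forecaster expected the carbon-oxygen bond to be stretched but not severed. It expected the new carbon-carbon contact to be long, since the methyl would only have begun its approach to the carbonyl carbon. The forecaster judged bond breaking and bond making to be about equally advanced, so it guessed a central transition state.

Now the calculation. I take geometry before anything else. The saddle point shows C7-C5 at 2.00 Å and C7-N9 at 2.11 Å and C5-O2 at 1.76 Å at the transition state.

I want bond orders next, and I need to know what they mean: charges are IAO charges and bond orders are Wiberg bond orders in the IAO basis, at B3LYP-D3(BJ)/def2-SVP on the data set's geometries. The calculation gives a C7-C5 bond order of 0.44 at the transition state, a C7-N9 bond order of 0.39 and a C5-O2 bond order of 0.45. For the fourth bond of the ring the calculation gives an N9-O2 bond order of 1.32. On the two breaking bonds: at the transition state, C7-N9 and C5-O2 are about equally far along. On the ring as a whole: the three forming and breaking bonds have made 55% of their change in bond order on average at the transition state.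

Charges, briefly. The calculation puts a charge of -0.45 e on C7 and a charge of 0.32 e on C5.

Now I need energies, and a convention for them: unless something else is named, an energy here is an electronic energy at B3LYP-D3/TZVP in the gas phase, and a barrier is counted from the reactant as the data set optimised it on its own. Bond orders and charges are ours, at B3LYP-D3(BJ)/def2-SVP on the geometries of the RGD1 data set; the energies are that set's own, at B3LYP-D3/TZVP; the set assigned the saddle point to this reaction with a trained classifier, and it reports no path followed from it at a DFT level.

How high is the saddle point? The calculation gives a 100.7 kcal/mol barrier in electronic energy at B3LYP-D3/TZVP in the gas phase (above the reactant as the data set optimised it on its own). Where do the two products stand? The calculation gives a reaction energy of 38.0 kcal/mol in electronic energy at B3LYP-D3/TZVP in the gas phase (between the molecules of the two sides, each as the data set optimised it on its own). And the way back? The calculation gives a reverse barrier of 62.7 kcal/mol in electronic energy at B3LYP-D3/TZVP in the gas phase (above the separate products, each as the data set optimised it on its own).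

I go through the items one at a time. On the barrier: the blind forecast of 55.0 kcal/mol for the barrier in electronic energy at B3LYP-D3/TZVP in the gas phase (above the reactant as the data set optimised it on its own) lies 45.7 kcal/mol under the calculated value. On the forming bond: the blind forecast of 2.15 Å for C7-C5 at the transition state is 0.15 Å longer than the calculated value and counts as a hit. On the breaking carbon-oxygen bond: the forecast of 1.95 Å for C5-O2 is 0.19 Å longer than the calculated value. On the position of the saddle point: the blind forecast that the transition state would be central holds: this is a central transition state.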